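`COc1ccc(/[CH:6]=[N+:4](/C)[O-:9])cc1.FC[C:3]#[CH:1]`

Student: How high is the barrier for this step, and how much does that number depend on the level of theory?

Tutor: Start with the bonds that have to be made, C6-C3 and O9-C1, in this reaction: `COc1ccc(/[CH:6]=[N+:4](/C)[O-:9])cc1.FC[C:3]#[CH:1]>>COc1ccc([C@@H:6]2[N:4](C)[O:9][CH:1]=[C:3]2CF)cc1`. Read the left side atom by atom. C6 carries the ring with the methoxy group and a double bond to N4. N4 carries a methyl group and O9, and the formal charges sit on these two atoms, positive on N4 and negative on O9. In the partner, C3 and C1 share a triple bond, C1 is the terminal carbon with its hydrogen, and C3 carries the fluoromethyl group. On the right side, C6, N4, O9, C1 and C3 stand in a five-membered ring. C6-N4 drops to a single bond, and C3-C1 drops to a double bond. As drawn, from left to right, this step is a 1,3-dipolar cycloaddition of a nitrone to an alkyne. At the saddle point the reacting atoms form a ring of five atoms.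

Your question has two parts. How high does that saddle point stand above the separated molecules? And what number does each further level give for it?

The saddle point and the minima on both sides were optimised at B3LYP-D3(BJ)/def2-SVP, and each further level is a single point on those geometries. Here the level is B3LYP-D3(BJ)/def2-SVP in the gas phase, energies are told in electronic energy and a barrier is measured from the separated molecules, save where something else is named. For the step as drawn, the calculation gives a barrier that comes to 7.0 kcal/mol above the separated molecules, in electronic energy at B3LYP-D3(BJ)/def2-SVP in the gas phase. The whole reaction comes with a reaction energy that comes to -47.7 kcal/mol between the separate, relaxed molecules of the two sides, in electronic energy at B3LYP-D3(BJ)/def2-SVP in the gas phase.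

Now take the other levels one at a time, beginning with those that keep the basis set. What does B3LYP/def2-SVP give? On the optimised geometries it yields a barrier that comes to 15.7 kcal/mol above the separated molecules, in electronic energy at B3LYP/def2-SVP//B3LYP-D3(BJ)/def2-SVP in the gas phase. Beside that barrier stands a reaction energy that comes to -40.2 kcal/mol between the separate, relaxed molecules of the two sides, in electronic energy at B3LYP/def2-SVP//B3LYP-D3(BJ)/def2-SVP in the gas phase. From B3LYP-D3(BJ)/def2-SVP to B3LYP/def2-SVP//B3LYP-D3(BJ)/def2-SVP the barrier, counted from the separated molecules, rises by 8.7 kcal/mol; both barriers are in electronic energy in the gas phase.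

Next comes PBE0-D3(BJ)/def2-SVP, again with the basis set of the geometry's own level. Here the saddle point stands at a barrier that comes to 5.7 kcal/mol above the separated molecules, in electronic energy at PBE0-D3(BJ)/def2-SVP//B3LYP-D3(BJ)/def2-SVP in the gas phase. The two sides of the reaction are separated by a reaction energy that comes to -55.1 kcal/mol between the separate, relaxed molecules of the two sides, in electronic energy at PBE0-D3(BJ)/def2-SVP//B3LYP-D3(BJ)/def2-SVP in the gas phase. From B3LYP-D3(BJ)/def2-SVP to PBE0-D3(BJ)/def2-SVP//B3LYP-D3(BJ)/def2-SVP the barrier, counted from the separated molecules, falls by 1.3 kcal/mol; both barriers are in electronic energy in the gas phase.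

What happens when the basis set changes as well? With PBE0-D3(BJ)/def2-TZVP the calculation arrives at a barrier that comes to 11.2 kcal/mol above the separated molecules, in electronic energy at PBE0-D3(BJ)/def2-TZVP//B3LYP-D3(BJ)/def2-SVP in the gas phase. The whole reaction then comes with a reaction energy that comes to -48.5 kcal/mol between the separate, relaxed molecules of the two sides, in electronic energy at PBE0-D3(BJ)/def2-TZVP//B3LYP-D3(BJ)/def2-SVP in the gas phase. From B3LYP-D3(BJ)/def2-SVP to PBE0-D3(BJ)/def2-TZVP//B3LYP-D3(BJ)/def2-SVP the barrier, counted from the separated molecules, rises by 4.2 kcal/mol; both barriers are in electronic energy in the gas phase.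

One level remains. With M06-2X/def2-TZVP, which shares its basis set with the level just discussed, the saddle point carries a barrier that comes to 13.7 kcal/mol above the separated molecules, in electronic energy at M06-2X/def2-TZVP//B3LYP-D3(BJ)/def2-SVP in the gas phase. For the two sides it yields a reaction energy that comes to -45.5 kcal/mol between the separate, relaxed molecules of the two sides, in electronic energy at M06-2X/def2-TZVP//B3LYP-D3(BJ)/def2-SVP in the gas phase. From B3LYP-D3(BJ)/def2-SVP to M06-2X/def2-TZVP//B3LYP-D3(BJ)/def2-SVP the barrier, counted from the separated molecules, rises by 6.7 kcal/mol; both barriers are in electronic energy in the gas phase.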